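Trust nothing that the drawing does not show, and begin there: `Fc1ccccc1C[C:7]#[CH:8].C1CO[BH:5]O1>>Fc1ccccc1C[C:7](=[CH2:8])[B:5]1OCCO1`.

On the left, C8 is the terminal carbon of a triple bond and carries one hydrogen of its own. C7, the inner carbon of that triple bond, carries a methylene group. This methylene group joins it to a benzene ring, with a fluorine on the ring carbon next to the one that bears the methylene group. The other partner is a five-membered ring of two oxygens, two carbons and one boron. In it, B5 sits between the two oxygens and carries H5 as its one further substituent. Each of these oxygens is bonded to B5 and to one ring carbon, and the ring stands unchanged on the right of the drawing. On that side, B5 sits on C7, and the former H5 sits on C8 next to the hydrogen that C8 already had.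

Read strictly, the drawing asks for three changes. C7-B5 forms. C8-H5 forms. B5-H5 breaks. C7-C8 stands as a triple bond on the left and as a double bond on the right. The fluorine and the methylene group keep their places on both sides.

As drawn, from left to right, this step is a hydroboration of an alkyne by a free monomeric borane, boron and hydrogen adding to one side over four centres.

A drawing holds no heights and no lengths, and a sceptic asks for both. The level is B3LYP-D3(BJ)/def2-SVP in the gas phase, the energies are given in electronic energy and a barrier is counted from the complex of the two partners, unless something else is named. By bond order is meant the Wiberg bond order in the IAO basis, by charge the IAO charge.

Where on the path does the transition state lie? The transition state lies at 50% of the stretch of the path in which the bonds change.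

What do C7-B5, C8-H5 and B5-H5 measure at that place? Once 50% of the stretch of the path in which the bonds change lies behind, the electronic energy at B3LYP-D3(BJ)/def2-SVP in the gas phase has come to 38.9 kcal/mol above the complex of the two partners; C7-B5 measures 1.76 Å (bond order 0.53), C8-H5 measures 1.65 Å (0.19), B5-H5 measures 1.28 Å (0.63).

Of the two bonds that form, which stands further on there? At the transition state, C8-H5 is less advanced than C7-B5.

Does that make the transition state early or late? At the transition state the three forming and breaking bonds stand, on average, at 36% of their change in bond order; under 40% counts as early and over 60% as late, so it is early; the per cent of the stretch measures something else, the place on the way.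

How high is the barrier, and what becomes of it at a second level? The calculation gives a 38.9 kcal/mol barrier in electronic energy above the complex of the two partners at B3LYP-D3(BJ)/def2-SVP in the gas phase. Beside it stands a 40.8 kcal/mol barrier in electronic energy above the complex of the two partners at ωB97M-V/def2-TZVP//B3LYP-D3(BJ)/def2-SVP in the gas phase.

Now back to H5, the one atom that changes its partner in the drawing. How much of B5-H5 remains where the stretch closes, and how far has C8-H5 come? Once 100% of the stretch of the path in which the bonds change lies behind, the electronic energy at B3LYP-D3(BJ)/def2-SVP in the gas phase has come to 3.7 kcal/mol below the complex of the two partners; C7-B5 measures 1.51 Å (bond order 0.91), C8-H5 measures 1.11 Å (0.91), B5-H5 measures 2.04 Å (0.04).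

The path goes on beyond the point at 100% of that stretch: the energy there is still 40.1 kcal/mol above the minimum at the product end of the path. The step as a whole has a -43.8 kcal/mol reaction energy in electronic energy between the minima at the two ends of the path at B3LYP-D3(BJ)/def2-SVP in the gas phase.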